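Both reactions start from the same ketene, `CC(=O)C=C=O`, and differ in the aldehyde that meets it. The fluoro member uses `O=CCF` and the methoxymethyl member uses `COCCC=O`. With labels, the fluoro reaction is drawn as `C[C:8](=[O:2])[CH:5]=[C:6]=[O:10].FC[CH:3]=[O:1]>>C[C:8]1=[CH:5][C:6](=[O:10])[O:1][C@@H:3](CF)[O:2]1`, and the labels carry over to the methoxymethyl reaction. Two new bonds form, O2-C3 from the ketone oxygen to the aldehyde carbon and C6-O1 from the aldehyde oxygen to the ketene carbon. In the fluoro member the fluorine stands on the carbon next to C3. In the methoxymethyl member that neighbouring carbon bears only hydrogens, and the next carbon out carries the methoxy group. The fluorine and the methoxy group both stand off the reacting atoms.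

What should the change do to the barrier? The forecaster reasoned that O1 would attack the electron-poor carbon C6 in the leading part of the bond formation. It reasoned that O2 would close onto C3 in a later part. The forecaster expected the fluorine to draw density from O1 and C3 and to weaken the donation from O1 to C6. It thought that the gain at C3 as an acceptor for O2 would be smaller than that cost. The chain of the methoxymethyl member was thought to behave as a plain alkyl group that should mildly enrich the aldehyde. The forecaster concluded that the methoxymethyl member would have the lower barrier and guessed a size for the gap.

What follows is electronic energy at ωB97M-V/def2-TZVP on geometries from B3LYP-D3(BJ)/def2-SVP in the gas phase wherever nothing else is named, with each barrier counted from the separated molecules. The blind forecast that the methoxymethyl member would have the lower barrier does not hold: the barrier in electronic energy above the separated molecules at ωB97M-V/def2-TZVP//B3LYP-D3(BJ)/def2-SVP in the gas phase for the fluoro member, 2.4 kcal/mol, is lower than that for the methoxymethyl member, 3.5 kcal/mol. On the size of the gap, the blind forecast of 1.5 kcal/mol for the gap by which the methoxymethyl member would lie below the other, both barriers taken in electronic energy above the separated molecules at ωB97M-V/def2-TZVP//B3LYP-D3(BJ)/def2-SVP in the gas phase, came out 2.6 kcal/mol too large. From the fluoro member to the methoxymethyl member, the barrier in electronic energy above the separated molecules at ωB97M-V/def2-TZVP//B3LYP-D3(BJ)/def2-SVP in the gas phase of the methoxymethyl member lies 1.1 kcal/mol above that of the fluoro member.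

What differs at the two transition states? The bond orders are of Wiberg's kind, in the IAO basis and the charges are IAO charges, at B3LYP-D3(BJ)/def2-SVP. The changed group stands near C3, and the bond to look at next is the one that closes on that carbon. O2-C3 at the transition state of the methoxymethyl member, 2.35 Å, is longer than that bond at the transition state of the fluoro member, 2.18 Å. At the other new bond, C6-O1 at the transition state of the methoxymethyl member, 2.09 Å, is shorter than that bond at the transition state of the fluoro member, 2.15 Å.

How do the two bonds stand within each member? C6-O1 and O2-C3 are about equally far along at the transition state of the fluoro member. In the methoxymethyl member, C6-O1 at the transition state of the methoxymethyl member, 2.09 Å, is shorter than O2-C3, 2.35 Å. The transition state is early in both members.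

What charge do the reacting oxygens carry? The charge on O2 at the transition state of the fluoro member, -0.43 e, is more positive than that at the transition state of the methoxymethyl member, -0.46 e, and the charge on O1 at the transition state of the methoxymethyl member, -0.38 e, is more positive than that at the transition state of the fluoro member, -0.41 e. The two members are about the same in the charge on C6 and the charge on C3, all at the transition state.

Where does the step end? The product ring `C[C:8]1=[CH:5][C:6](=[O:10])[O:1][C@@H:3](CF)[O:2]1` holds O1 and O2 with a double bond drawn between C8 and C5, and `COCC[C@H]1OC(=O)C=C(C)O1` has the same ring. The reaction energy in electronic energy between the separate, relaxed molecules of the two sides at ωB97M-V/def2-TZVP//B3LYP-D3(BJ)/def2-SVP in the gas phase for the fluoro member, -33.5 kcal/mol, and that for the methoxymethyl member, -32.5 kcal/mol, are about the same.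

And the C6-O1 distance at the transition state, how does it go with the barrier?

In this pair the lower barrier in electronic energy above the separated molecules at ωB97M-V/def2-TZVP//B3LYP-D3(BJ)/def2-SVP in the gas phase goes with the longer C6-O1 distance at the transition state.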